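`[CH2:3]=[CH:5][CH:1]=[CH2:7].CC(C)[CH:9]=[O:8]>>CC(C)[C@H:9]1[CH2:3][CH:5]=[CH:1][CH2:7][O:8]1`

`[CH2:3]=[CH:5][CH:1]=[CH2:7].C1CC1[CH:9]=[O:8]>>C1CC1[C@H:9]1[CH2:3][CH:5]=[CH:1][CH2:7][O:8]1`

Read from left to right, both reactions drawn here are of one class: each is a hetero-Diels-Alder reaction of a diene with a heterodienophile.

What stays the same in both reactions is the diene, butadiene, a chain of four carbons with methylene ends C3 and C7 and inner carbons C5 and C1, and the reacting part of its partner, an aldehyde whose carbonyl group joins C9 to O8. Two bonds form in each reaction: C3-C9 and C7-O8. Neither reaction as drawn breaks a bond outright. C9-O8 drops to a single bond, as do C3-C5 and C1-C7, and C5-C1 rises to a double bond. The one group that is changed sits on C9, an atom that gains a bond: an isopropyl group in the isopropyl member, a cyclopropyl group in the cyclopropyl member. Each product is a six-membered ring of five carbons and one oxygen, running O8, C9, C3, C5, C1, C7, and it carries that group on C9.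

The two barriers have one kind of zero: the separated molecules; gaps of 1.0 kcal/mol or less are left uncalled; the geometries come from B3LYP-D3(BJ)/def2-SVP for both levels; all barriers here are electronic energies in the gas phase.

The isopropyl member comes to a barrier of 30.5 kcal/mol at B3LYP/def2-SVP, the cyclopropyl member to one of 32.3 kcal/mol; the isopropyl member's is the lower by 1.8 kcal/mol.

At B3LYP-D3(BJ)/def2-SVP the barrier is 22.8 kcal/mol for the isopropyl member and 25.4 kcal/mol for the cyclopropyl member; the isopropyl member's is the lower by 2.6 kcal/mol.

The isopropyl member's barrier moves by -7.7 kcal/mol from B3LYP/def2-SVP to B3LYP-D3(BJ)/def2-SVP, the cyclopropyl member's by -6.9 kcal/mol: the gap (the cyclopropyl member's barrier less the isopropyl member's) goes from +1.8 kcal/mol to +2.6 kcal/mol and so moves by 0.8 kcal/mol.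

For the 509 pairs counted in this class, which 516 reactions make up, barriers move by 7.2 kcal/mol in the median, gaps by 0.3 kcal/mol, each taken without its sign; in eight of ten pairs the gap moves by 0.8 kcal/mol at most; of the 349 pairs whose gap is called at B3LYP/def2-SVP, the order is kept at B3LYP-D3(BJ)/def2-SVP by 322, turned round by 2 and too close to call for 25; this pair is among those counted.

As for a further pair of this class, the estimate of the gap at B3LYP-D3(BJ)/def2-SVP is the gap at B3LYP/def2-SVP, to within 0.8 kcal/mol in eight cases of ten; against a gap's 0.3 kcal/mol, a barrier's own median move is 7.2 kcal/mol: twice as much or more; the 0.8 kcal/mol comes from the spread of the gaps' moves and holds nothing of the error of either level.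

For this pair the gap's move is 0.8 kcal/mol: within the 0.8 kcal/mol of eight in ten; the order of the two holds, with the isopropyl member the lower at B3LYP/def2-SVP as at B3LYP-D3(BJ)/def2-SVP.

How often such an estimate holds was counted on some computed cases of the class; for further cases it may hold less often.

Each member's transition state is the exo one; the endo paths are not compared here.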